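`CC(C)Oc1ccccc1-[c:7]1[n:3][n:5][n:2](C)[n:8]1`

Which bonds change as the tetrazole drawn here passes to its products, and what correction and what margin belong to the barrier of that step? A methyl group sits on N2 and a substituted phenyl ring sits on C7 in the reaction `CC(C)Oc1ccccc1-[c:7]1[n:3][n:5][n:2](C)[n:8]1>>CC(C)Oc1ccccc1[C:7]#[N+:8][N-:2]C.[N:3]#[N:5]`. As drawn, from left to right, this step is a loss of dinitrogen from a 2,5-disubstituted tetrazole to a nitrile imine.

The tetrazole ring has five atoms: C7, N3, N5, N2 and N8, in that order, with N8 closing the ring back to C7. C7 is the one carbon of the ring, and the other four ring atoms are nitrogen. N3, N5 and N8 carry no substituent. The phenyl ring on C7 bears an isopropoxy group on the carbon next to the one bonded to C7; its oxygen is bonded to that ring carbon and to the central carbon of the isopropyl group. The reactant as drawn carries no formal charge.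

Two ring bonds break, C7-N3 and N2-N5. These are the two bonds that hold the pair N3 and N5 in the ring, and their loss sets that pair free as dinitrogen, `[N:3]#[N:5]`, in which N5-N3 is a triple bond. In the other product, `CC(C)Oc1ccccc1[C:7]#[N+:8][N-:2]C`, C7-N8 is drawn as a triple bond, and N8 is bonded to N2 in an open chain. N8 bears a formal positive charge and N2 a formal negative charge, with the methyl group still on N2 and the phenyl ring still on C7.

B3LYP-D3(BJ)/def2-SVP, gas phase, for energies, geometries and harmonic frequencies alike; in this class one molecule passes through the saddle point, and both barriers count from the reactant at its lowest located minimum. Added here is the change in zero-point energy, the energy that a molecule's vibrations keep even at absolute zero. 41.5 kcal/mol in electronic energy, 37.9 kcal/mol with zero-point energy: a correction of -3.6 kcal/mol. 197 reactions counted for the class: a median correction of -3.7 kcal/mol, four in five between -3.9 kcal/mol and -3.6 kcal/mol. A margin of 0.2 kcal/mol around the electronic barrier less 3.7 kcal/mol took in at least four in five of these reactions: keep it for a further reaction. Here: 37.8 kcal/mol with the median correction, 37.9 kcal/mol by the calculation: 0.1 kcal/mol apart, inside the margin.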